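In `CC(C)C/[CH:7]=[CH:3]/[CH2:6][B:8](C)C>>CC(C)C[C@@H:7]([B:8](C)C)[CH:3]=[CH2:6]`, as drawn, the boron atom B8 carries two methyl groups, C6 carries two hydrogens, C3 carries one hydrogen, and C7 carries one hydrogen and an isobutyl group. The step drawn here, read from left to right, is a 1,3-borotropic shift of an allylboron compound.

The reactant `C[B:8](C)[CH2:6]/[CH:3]=[CH:7]/CC(C)C` is an open-chain organoborane: B8 has three carbon neighbours, namely the two methyl carbons and C6. The chain of reacting carbons runs from C6, a methylene group bonded to boron, through C3 to C7, and its double bond lies between C3 and C7. That double bond is drawn trans, with C6 and the isobutyl group on opposite sides of it. The isobutyl group is joined to C7 through a methylene carbon, and that carbon is bonded to a carbon bearing two methyl groups. Neither C3 nor C6 bears any carbon substituent outside the chain.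

The product `[CH2:6]=[CH:3][C@@H:7](CC(C)C)[B:8](C)C` is an isomer of the reactant. In it, B8 is bonded to C7, while C3 and C6 make up a vinyl group with C6 as its methylene end. C7 now carries four different groups: a hydrogen, the isobutyl group, the boron atom and the vinyl group. It is a stereocentre, drawn with one defined configuration, whereas the reactant has no tetrahedral stereocentre.

Four bonds change in this step. B8-C7 forms and B8-C6 breaks. C6-C3 rises to a double bond, and C3-C7 drops to a single bond. What the two drawings fix is the connectivity at the two ends of the step; how these four bonds change between those ends lies outside what they show. C3 stands in the middle of the chain, bonded to C6 and to C7 on both sides of the arrow, and it keeps its one hydrogen. C6 keeps its two hydrogens, and C7 keeps its hydrogen and the isobutyl group. B8 is bonded to three carbon atoms on both sides of the arrow, and two of these are the same methyl carbons in reactant and product.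

A bond's progress is the share made of its change in Wiberg bond order from end to end of the path; the energies, electronic, in the gas phase, at B3LYP-D3(BJ)/def2-SVP, count from the minimum at the reactant end of the path. The barrier comes to 15.1 kcal/mol, the reaction energy to +4.2 kcal/mol. The saddle point in numbers: B8-C7 1.76 Å (bond order 0.64) and B8-C6 1.91 Å (bond order 0.52). At the saddle point the two forming and breaking bonds have come 58% of their way on the mean; its class, 135 steps computed alike, has a median of 54%, with eight of ten from 49% to 59%: this step lies at the upper edge of that span, within a point of its end. Of these steps the half with a reaction energy of +4.5 kcal/mol or under has its saddle points at a median of 52%, the other half at 54%: 2 points apart, the less uphill half the less far along, but step by step the tie is weak (a correlation of +0.49 between reaction energy and progress; under +0.50): in this class the two halves do not part clearly; this step is of the less uphill half. Beside two other classes computed alike, from the most downhill on, each with its median reaction energy and the median of how far the bonds have come at its saddle points: a 1,3-dipolar cycloaddition of a nitrile imine to a carbonyl group, 54 steps: -42.9 kcal/mol, 26%; a [2+2] cycloaddition of a ketene with a carbonyl compound to a beta-lactone, 376 steps: -30.4 kcal/mol, 34%; this step's class, 135 steps: +4.5 kcal/mol, 54%. Within 5 points of the median of this step's class: there lie eight of ten or more of its steps, and so much a next step of the class has to allow for.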